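Before anything else, what does the drawing itself show? Here is the step: `C(Oc1c(C(C)=O)c(OC)cc([c:9]1)O[C@@H]1O[C@@H]([C@@H](O)[C@H](O)[C@H]1O)CO)[CH:8]=[CH2:6]>>O1[C@H](CO)[C@@H](O)[C@@H]([C@H]([C@@H]1Oc1[c:9]2[C@H:8](COc2c(c(OC)c1)C(=O)C)[CH2:6])O)O`. C9 is a ring carbon of the benzene ring that carries the unpaired electron and bears no hydrogen. One ring neighbour of C9 holds the oxygen that links the sugar ring. The other ring neighbour holds the allyl ether oxygen, and from that oxygen a methylene group leads to C8, which is double-bonded to the terminal carbon C6. Beside the allyl ether carbon sits the acetyl group, and next to that a methoxy group. The change drawn is a closure of a five-membered ring by an aryl radical at an allyl group. What has to change? C8-C9 forms, and C6-C8 drops to a single bond. In the product, C6 is a methylene end carrying the unpaired electron. The drawing tells us what has to change, though it gives no distances and no energies. How far apart are C8 and C9 at the saddle point, and how long is C6-C8 there? The optimised structure shows a C8-C9 separation of 2.30 Å at the saddle, alongside a C6-C8 distance of 1.35 Å in the transition structure. What are the distances on either side of it, for comparison? One side has C6-C8 of length 1.32 Å at the path's start. The other has C8-C9 of length 1.53 Å at the end of the path, alongside a C6-C8 distance of 1.48 Å in the path's last minimum. That leaves two questions: how large is the barrier, and where does the step finish? For the energies, counting starts at the path's first minimum, with gas-phase electronic energy. Behind structures and energies stands OrbMol v2 (a neural network potential). The computation shows a barrier that comes to 1.8 kcal/mol. For the balance of the step, it gives a -30.0 kcal/mol reaction energy from start to end of the path. The path was followed from a single starting conformer. The potential approximates ωB97M-V with def2-TZVPD.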